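Notes to self on `N#C[CH2:5][C:7](=[O:3])[NH2:9]>>[H][H].[H]/[N:9]=[C:7]1\[O:3][C@H:5]1C#N`. The ring in which the bonds change has six atoms at the saddle point: H5, C5, O3, C7, N9, H9. Starting structure is `N#C[CH2:5][C:7]([NH2:9])=[O:3]`, a methylene carbon C5 carrying the cyano group and joined to the amide carbon C7. C5 holds H5, the amide nitrogen N9 holds H9, and O3 is the carbonyl oxygen on C7.

What has to happen, read off the drawn structures. C5-H5 breaks. N9-H9 breaks. The two hydrogens leave as `[H][H]`, so H9-H5 forms. O3-C5 forms, which closes a three-membered ring of O3, C5 and C7 in `[H]/[N:9]=[C:7]1\[O:3][C@H:5]1C#N`. C7-O3 drops to a single bond. N9-C7 rises to a double bond, leaving an imine outside the small ring.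

Two bonds to hydrogen go and a small ring closes in the same step. How high is the barrier? And how much does that number move when the level changes while the geometries stay as optimised?

Convention for everything below: the level is B3LYP-D3(BJ)/def2-SVP in the gas phase and the energies are given in electronic energy, unless something else is named; a barrier is counted from the minimum at the reactant end of the path.

Shifts come ahead of the absolute values, taking the other levels one after another. Dropping the dispersion term only: in electronic energy in the gas phase, the change from B3LYP-D3(BJ)/def2-SVP to B3LYP/def2-SVP//B3LYP-D3(BJ)/def2-SVP raises the barrier, counted from the minimum at the reactant end of the path, by 1.1 kcal/mol. Next level: in electronic energy in the gas phase, the change from B3LYP-D3(BJ)/def2-SVP to M06-2X/def2-TZVP//B3LYP-D3(BJ)/def2-SVP raises the barrier, counted from the minimum at the reactant end of the path, by 11.4 kcal/mol. Third level: in electronic energy in the gas phase, the change from B3LYP-D3(BJ)/def2-SVP to ωB97M-V/def2-TZVP//B3LYP-D3(BJ)/def2-SVP raises the barrier, counted from the minimum at the reactant end of the path, by 8.3 kcal/mol.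

Now the barriers themselves, same order of levels. The calculation gives the following set: on the geometries optimised at B3LYP-D3(BJ)/def2-SVP, the saddle point's and those of the minima on both sides, the barrier in electronic energy above the minimum at the reactant end of the path in the gas phase comes to 114.3 kcal/mol at B3LYP-D3(BJ)/def2-SVP, 115.3 kcal/mol at B3LYP/def2-SVP, 125.7 kcal/mol at M06-2X/def2-TZVP and 122.6 kcal/mol at ωB97M-V/def2-TZVP.

Reaction energies get their own paragraph. What does the product pair cost against the amide? At the geometry's own level the calculation gives a reaction energy of 83.0 kcal/mol in electronic energy between the minima at the two ends of the path at B3LYP-D3(BJ)/def2-SVP in the gas phase. The single points then give a reaction energy of 82.0 kcal/mol in electronic energy between the minima at the two ends of the path at B3LYP/def2-SVP//B3LYP-D3(BJ)/def2-SVP in the gas phase. Next in line is a reaction energy of 80.6 kcal/mol in electronic energy between the minima at the two ends of the path at M06-2X/def2-TZVP//B3LYP-D3(BJ)/def2-SVP in the gas phase. The remaining single point gives a reaction energy of 82.0 kcal/mol in electronic energy between the minima at the two ends of the path at ωB97M-V/def2-TZVP//B3LYP-D3(BJ)/def2-SVP in the gas phase.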